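`[H]/N=[C:3](/C)[N:6](C)N/[C:7](C)=[N:4]/[H]`

The ring of the reacting atoms at the saddle point holds C3, N4, C7 and N6, in the step `[H]/N=[C:3](/C)[N:6](C)N/[C:7](C)=[N:4]/[H]>>[H]/N=[C:3](/C)[NH:4][C@@:7]1(C)N[N:6]1C`. A class here gathers steps in which the same bonds change; in this step two carbon-nitrogen bonds form, a carbon-nitrogen bond breaks and a carbon-nitrogen double bond becomes a single bond; its fellow members are steps that start from one molecule, from a public data set, recomputed here. In the steps of one class the same bonds change and the same ones share an atom; the members have at most 10 non-hydrogen atoms.

The reactant is an open chain. C3 bears a methyl group and a doubly bonded nitrogen that carries one hydrogen, and its remaining bond runs to N6. N6 bears a methyl group and is joined to an unlabelled nitrogen with one hydrogen. That nitrogen is bonded to C7, which bears a methyl group and is doubly bonded to N4, and N4 carries one hydrogen. C3 and N4 stand at the two ends of the chain of reacting atoms, and the unlabelled nitrogen lies between N6 and C7. In this step N6-C7 forms, C3-N4 forms, N6-C3 breaks, and C7-N4 drops to a single bond. The product holds a three-membered ring of C7, N6 and the unlabelled nitrogen. C7 is now a stereocentre bearing a methyl group, N4 and the two ring nitrogens. N6 now bears its methyl group, C7 and the unlabelled nitrogen, and N4, with its hydrogen, links C3 to the ring.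

One level throughout, B3LYP-D3(BJ)/def2-SVP, gas phase, geometries and harmonic frequencies included; in this class one molecule passes through the saddle point; each barrier is taken from the minimum at the reactant end of the path. No vibration is ever at rest; what all of them keep at absolute zero is the zero-point energy, and its change enters the barrier. In electronic energy the barrier is 75.7 kcal/mol, with zero-point energy 73.5 kcal/mol: this step's correction comes to -2.2 kcal/mol. Counted over 97 of the class's steps, the correction has a median of -1.9 kcal/mol; the middle four fifths reach from -3.4 kcal/mol to -1.0 kcal/mol; the step told here lies inside that range. With 1.9 kcal/mol taken off, the electronic barrier met the barrier with zero-point energy within 1.5 kcal/mol in at least four of five counted steps; the same serves for a further step of the class. For this step the median correction gives 73.8 kcal/mol, the computed barrier 73.5 kcal/mol: a gap of 0.3 kcal/mol, inside the margin.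

How often such an estimate holds was counted on some computed cases of the class; for further cases it may hold less often.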